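How high is the barrier for this ring to fall apart, and how stretched are its two breaking bonds at the top of the path?

Let us take it slowly, and begin with what the forecaster had in front of it. The forecaster saw no number of the calculation. What it had was the structures, the bonds that change, the level and the medium, and the reaction as drawn is `O=[S@@:6]1[CH2:4][C:1](c2ccncc2)=[CH:7][CH2:3][O:5]1>>O=[S:6]=[O:5].c1cc([C:1](=[CH2:4])[CH:7]=[CH2:3])ccn1`. The step drawn here, read from left to right, is a retro-hetero-Diels-Alder loss of sulfur dioxide from a sultine to a diene.

Read the drawing with me. The reactant is a ring of six atoms: S6, C4, C1, C7, C3 and O5, in that order around the ring. S6 also carries an oxygen outside the ring, and C1 bears a pyridine ring. Two bonds break, C4-S6 and C3-O5. On the way to the products, C1-C7 drops to a single bond, while C4-C1 and C7-C3 each rise to a double bond. O5-S6 rises to a double bond as well, and that gives the small product `O=S=O`.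

Now follow the forecaster's reasoning. The forecaster reasoned that both bonds would break in a single pericyclic transition state. It argued that the pyridyl group on C1 would be conjugated with the forming diene, and that this would lower the barrier somewhat. The forecaster thought that the entropy gain on fragmentation would also bear on the free-energy barrier. From the structures it expected both C3-O5 and C4-S6 to be stretched at the transition state. The forecaster reasoned that the carbon-sulfur bond would be the longer of the two because it would start from a larger length. It pictured the transition state as lying roughly midway between reactant and fragments.

Now we can turn to the calculation. What follows is free energy (harmonic, 1 atm) at ωB97M-V/def2-TZVP on geometries from B3LYP-D3(BJ)/def2-SVP in the gas phase wherever nothing else is named, with each barrier counted from the minimum at the reactant end of the path. The ring has to cross a 22.2 kcal/mol barrier in free energy (harmonic, 1 atm) above the minimum at the reactant end of the path at ωB97M-V/def2-TZVP//B3LYP-D3(BJ)/def2-SVP in the gas phase. The blind forecast of 26.0 kcal/mol for the barrier in free energy (harmonic, 1 atm) above the minimum at the reactant end of the path at ωB97M-V/def2-TZVP//B3LYP-D3(BJ)/def2-SVP in the gas phase was 3.8 kcal/mol too high. For the step as a whole, the calculation arrives at a reaction energy in free energy (harmonic, 1 atm) between the minima at the two ends of the path at ωB97M-V/def2-TZVP//B3LYP-D3(BJ)/def2-SVP in the gas phase that comes to 1.9 kcal/mol.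

Next comes the geometry. The reacting atoms form a ring of six atoms at the transition state, in the endo arrangement. On the sulfur side, the calculation has a C4-S6 distance of 1.85 Å at the reactant end of the path and a C4-S6 distance of 2.23 Å at the transition state. The forecast of 2.50 Å for C4-S6 was 0.27 Å too long. The oxygen side shows a C3-O5 distance of 1.43 Å at the reactant end of the path and a C3-O5 distance of 2.00 Å at the transition state. For this distance, the forecast of 2.10 Å for C3-O5 was 0.10 Å too long, which counts as a hit.

Lengths are one measure, and bond orders are another. Bond orders are Wiberg bond orders in the IAO basis and charges are IAO charges, at B3LYP-D3(BJ)/def2-SVP. The two breaking bonds stand at a bond order of 0.44 for C4-S6 at the transition state and a bond order of 0.37 for C3-O5. Along the carbon chain, the computed structure carries a bond order of 1.33 for C4-C1, a bond order of 1.45 for C7-C3 and a bond order of 1.39 for C1-C7. The link between oxygen and sulfur in the ring has a bond order of 1.11 for O5-S6. The charges on those two atoms are worth a glance as well: O5 carries -0.56 e on O5 at the reactant end of the path and -0.69 e on O5 at the transition state, and S6 carries 1.25 e on S6 at the reactant end of the path and 1.28 e on S6 at the transition state.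

How far have the bonds come at the top? C4-S6 stands at 53% of its change in bond order, and C3-O5 stands at 62% of its change in bond order. The two breaking bonds have made 58% of their change in bond order on average. Along the path the bonds change in one stage. On the look of the transition state, the blind forecast that the transition state would be central holds: this is a central transition state.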